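`O=c1o[c:5](-c2ccccc2)[cH:3][cH:8][cH:6]1.[CH:1]#[CH:4]>>O=C1O[C@@:5]2(c3ccccc3)[CH:3]=[CH:8][C@@H:6]1[CH:1]=[CH:4]2`

`O=c1o[c:5](-c2ccccc2)[cH:3][cH:8][cH:6]1.C[C:4]#[CH:1]>>C[C:4]1=[CH:1][C@H:6]2C(=O)O[C@:5]1(c1ccccc1)[CH:3]=[CH:8]2`

The pair shown is made of two reactions of a single class: each time, from left to right as drawn, a Diels-Alder reaction of a 2-pyrone with an alkyne.

The single change between the two members is the group on C4: a hydrogen atom in the hydrogen member, a methyl group in the methyl member. On the left-hand side of the hydrogen member stand the pyrone, with its phenyl group on C5, and ethyne; on the left-hand side of the methyl member stand the same pyrone and propyne. The right-hand side of each member is one bicyclic molecule with C5 and C6 as its bridgeheads. In both members two bonds form, C6-C1 and C5-C4, and they close a new six-membered carbon ring of C5, C3, C8, C6, C1 and C4. No bond drawn on the left-hand side is lost outright. C3-C5 drops to a single bond, and C6-C8 drops to a single bond. C8-C3 rises to a double bond. The triple bond C1-C4 of the alkyne is a double bond on the right-hand side. In the methyl member the methyl group sits directly on C4, an atom whose bonds change. On the left-hand side it stands at one end of the triple bond; on the right-hand side it stands on the ring atom bonded to C5 and doubly bonded to C1.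

The level B3LYP-D3(BJ)/def2-SVP and the gas phase are common to the four reaction energies; reactants and products keep the structures optimised at B3LYP-D3(BJ)/def2-SVP, where their harmonic frequencies are computed as well; right-hand side less left-hand side, taken between the separate, relaxed molecules of the two sides: that is either member's reaction energy; a difference of 1.0 kcal/mol or less is too close to call; above that, the lower reaction energy is the more negative or less positive one; zero-point correction means adding, for each molecule, the energy that its harmonic vibrations keep at absolute zero.

For the reaction energy in electronic energy the calculation returns -32.6 kcal/mol for the hydrogen member and -30.6 kcal/mol for the methyl member; the two differ by 2.0 kcal/mol, with the hydrogen member the lower.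

In the zero-point-corrected energy the hydrogen member shows a reaction energy of -28.2 kcal/mol, the methyl member one of -26.5 kcal/mol: the hydrogen member is lower in reaction energy by 1.7 kcal/mol.

On paper, the methyl member's reaction forwards and the hydrogen member's backwards add up to an exchange, whose energy is the methyl member's reaction energy less the hydrogen member's.

The shifts from electronic energy to the zero-point-corrected energy are +4.4 kcal/mol (the hydrogen member) and +4.1 kcal/mol (the methyl member); the difference between the two changes by 0.3 kcal/mol, from +2.0 kcal/mol to +1.7 kcal/mol.

In this class, where 550 pairs of 320 reactions are counted, a pair's difference changes by a median of 0.2 kcal/mol, against 4.2 kcal/mol for a reaction energy alone, both as sizes; in eight pairs out of ten the change is 0.6 kcal/mol or less; a lower member is named in electronic energy in 430 pairs; in the zero-point-corrected energy that member stays lower in 407, gives way in none, and the call is too close in 23; this pair is one of the pairs counted for the class.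

Given a further pair from this class, no correction is applied: the difference in electronic energy is taken over in the zero-point-corrected energy, and eight times out of ten that misses by 0.6 kcal/mol or less; the lower member stays the lower in 407 of 430 pairs that can be ranked; for a single reaction energy the median shift is 4.2 kcal/mol: at least twice a difference's 0.2 kcal/mol; the accuracy of the harmonic treatment is not what these counts test.

This pair's own difference changes by 0.3 kcal/mol between the two settings, within the rule's 0.6 kcal/mol; the hydrogen member stays the lower member, in electronic energy and in the zero-point-corrected energy.

How often such an estimate holds was counted on some computed cases of the class; for further cases it may hold less often.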